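A: Start from the drawn reactant, `C[CH2:4][C:5](C)([OH:1])C[C:9](N)=[O:3]`. C5 is a tertiary carbinol carbon: it carries a methyl group, the hydroxyl group O1-H1, the ethyl group through C4, and a methylene group that links it to C9. C9 is the carbonyl carbon of a primary amide, with O3 as its oxygen and an amino group beside it.

B: And the product, `CCC(N)(O)CC(C)=O`?

A: There the ethyl group sits on C9, which now also bears the amino group and a hydroxyl group. C5 has become the carbonyl carbon of a methyl ketone. The methylene link between C5 and C9 stays as it is.

B: Then name the bonds.

A: C5-C4 breaks and C4-C9 forms. O1-H1 breaks and O3-H1 forms. C5-O1 rises to a double bond, and C9-O3 drops to a single bond. The reacting atoms form a ring of six atoms at the transition state.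

B: What would one expect from the structures alone?

A: A forecaster reasoned that an alkyl group should migrate poorly, because a saturated carbon would hold two partial bonds badly. It reasoned that the amide should be a reluctant place to add to, so the barrier should exceed the cost of a proton transfer alone. The forecaster thought that the product should lie above the reactant, which should push the transition state toward the product side. It expected a late transition state.

B: And the hydrogen?

A: The forecaster argued that partial protonation of O3 should help C9 take up the ethyl group. It therefore expected O1-H1 to change before O3-H1. The path should then run in two stages, with proton motion followed by the skeletal shift.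

B: Conventions, then the path.

A: For what comes next, energies are given in electronic energy at B3LYP-D3(BJ)/def2-SVP in the gas phase, unless something else is named, and a barrier is counted from the minimum at the reactant end of the path. Also, bond orders are Wiberg bond orders in the IAO basis.

B: Where do the four bonds stand at the start of the stretch?

A: In the calculation, at 2% of the stretch of the path in which the bonds change the electronic energy at B3LYP-D3(BJ)/def2-SVP in the gas phase is 22.3 kcal/mol above the minimum at the reactant end of the path, with C4-C9 at 2.62 Å (bond order 0.01), O3-H1 at 1.66 Å (0.12), C5-C4 at 1.78 Å (0.89), O1-H1 at 0.98 Å (0.75).

B: Look next at the top. How high is it?

A: The path's own summit amounts to a barrier of 70.5 kcal/mol in electronic energy above the minimum at the reactant end of the path at B3LYP-D3(BJ)/def2-SVP in the gas phase. A single-point energy on the same geometries yields a barrier of 77.5 kcal/mol in electronic energy above the minimum at the reactant end of the path at ωB97M-V/def2-TZVP//B3LYP-D3(BJ)/def2-SVP in the gas phase.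

B: So, on the height?

A: The blind forecast of 55.0 kcal/mol for the barrier in electronic energy above the minimum at the reactant end of the path at B3LYP-D3(BJ)/def2-SVP in the gas phase lies 15.5 kcal/mol under the calculated value.

B: Where on the path does that summit lie?

A: Computed along the stretch, the transition state comes at 52% of the stretch of the path in which the bonds change. As to its character, the blind forecast that the transition state would be late holds: judged by how far the bond changes have come, the transition state is late.

B: Now the hydrogen against the new carbon-carbon bond.

A: Along the path O1-H1 changes before C4-C9. On the receiving oxygen, along the path C4-C9 lags behind O3-H1.

B: And the two bonds to H1 against each other?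

A: Regarding that pair, the blind forecast that O1-H1 would change before O3-H1 along the path does not hold: along the path O1-H1 and O3-H1 change together.

B: How many stages does the path have?

A: The forecast that the path would run in two stages does not hold: along the path the bonds change in one stage.

B: Finish at the product end. What do the ethyl carbon and the hydrogen look like there?

A: Close to the end of the stretch, at 97% of the stretch of the path in which the bonds change the electronic energy at B3LYP-D3(BJ)/def2-SVP in the gas phase is 40.5 kcal/mol above the minimum at the reactant end of the path, with C4-C9 at 1.79 Å (bond order 0.85), O3-H1 at 0.98 Å (0.77), C5-C4 at 2.60 Å (0.01), O1-H1 at 1.72 Å (0.10).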